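Here is what stands on the board: `COC(=O)[c:8]1c(=O)o[cH:9][cH:1][cH:3]1.C[C:5](Cl)=[CH2:4]>>COC(=O)[C@@:8]12C(=O)O[C@@H:9]([CH:1]=[CH:3]1)[C@:5](C)(Cl)[CH2:4]2`. We take the ring. The pyrone ring has six atoms as drawn. C8 carries the methyl ester group and sits next to the lactone carbonyl carbon. C9 carries a hydrogen and is bonded to the ring oxygen. Between them lie C3 and C1, each with its own hydrogen. On the other molecule, C5 carries the chlorine and a methyl group, and C4 is a methylene end. As drawn, from left to right, this step is a Diels-Alder reaction of a 2-pyrone with an alkene.

Two bonds form, C8-C4 and C9-C5. As drawn, C3-C1 rises to a double bond, C8-C3 drops to a single bond, C1-C9 drops to a single bond, and so does C4-C5. The ring oxygen and the lactone carbonyl carbon take part in neither new bond; that link between C8 and C9 stays in place and now bridges them. C8 ends up with four carbon neighbours: the ester carbon, the lactone carbonyl carbon, C3 and C4. C5 ends up with the chlorine, the methyl group, C4 and C9 around it. C9 keeps its hydrogen and its oxygen.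

Two conventions go on the board now. Here, energies are given in electronic energy at B3LYP-D3(BJ)/def2-SVP in the gas phase, unless something else is named, and a barrier is counted from the complex of the two partners. Further, by bond order is meant the Wiberg bond order in the IAO basis, by charge the IAO charge.

Our eye goes to C8-C4 and C9-C5: 1% into the stretch of the path in which the bonds change, the electronic energy at B3LYP-D3(BJ)/def2-SVP in the gas phase stands at 14.7 kcal/mol above the complex of the two partners; C8-C4 is 2.61 Å long (bond order 0.05), C9-C5 is 2.68 Å long (0.05).

Where does the transition state lie on this stretch? The transition state comes at 47% of the stretch of the path in which the bonds change.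

What do C8-C4 and C9-C5 look like at that saddle point? 47% into the stretch of the path in which the bonds change, the electronic energy at B3LYP-D3(BJ)/def2-SVP in the gas phase stands at 28.8 kcal/mol above the complex of the two partners; C8-C4 is 2.22 Å long (bond order 0.38), C9-C5 is 2.17 Å long (0.39).

How high is the barrier? The calculation gives a 28.8 kcal/mol barrier in electronic energy above the complex of the two partners at B3LYP-D3(BJ)/def2-SVP in the gas phase. Beside it stands a 30.6 kcal/mol barrier in electronic energy above the complex of the two partners at ωB97M-V/def2-TZVP//B3LYP-D3(BJ)/def2-SVP in the gas phase.

How far have the bond changes come at the saddle point? Judged by how far the bond changes have come at the transition state, 40% on average (under 40% early, over 60% late), the transition state is central; the per cent of the stretch says where it lies on the way, which is another measure.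

We go on over the saddle point. Our eye returns to C8-C4 and C9-C5: 98% into the stretch of the path in which the bonds change, the electronic energy at B3LYP-D3(BJ)/def2-SVP in the gas phase stands at 4.6 kcal/mol below the complex of the two partners; C8-C4 is 1.75 Å long (bond order 0.87), C9-C5 is 1.63 Å long (0.92).

The point at 98% of that stretch is not the path's end: its energy stands 9.8 kcal/mol above the minimum at the product end of the path. The step shows a reaction energy in electronic energy between the minima at the two ends of the path at B3LYP-D3(BJ)/def2-SVP in the gas phase that comes to -14.4 kcal/mol. B3LYP-D3(BJ)/def2-SVP puts this step's reaction energy too high: on the same geometries ωB97M-V/def2-TZVP gives -22.7 kcal/mol.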